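How high is the barrier when a manganese complex hands its hydrogen to a ketone? The question starts from one drawn step: `c1ccc([C@@H]2C[C:7](=[O:3])C[C@H](c3ccccc3)S2)cc1.[MnH:5]<-1<-2(<-[C-]#[O+])(<-[C-]#[O+])<-[NH:1](CC[P:8]2(C)C)CC[P:6]1(C)C>>[Mn+:5]<-1<-2(<-[NH:1](CC[P:6]2(C)C)CC[P:8]1(C)C)(<-[C-]#[O+])<-[C-]#[O+].c1ccc([C@@H]2C[C@@H:7]([O-:3])C[C@H](c3ccccc3)S2)cc1`

The neural network potential OrbMol v2 supplied the geometries and energies. The ketone is a six-membered ring that contains one sulfur atom, with a phenyl group on each ring carbon bonded to that sulfur. Across the ring from the sulfur stands C7, doubly bonded to O3, and this carbonyl group is the site of attack. What happens here is the shift of a hydride from a pincer complex of manganese to a carbonyl group, as far as the ion pair. Arrows in the drawing mark ligands that give both electrons of the bond. In the starting complex Mn5 holds two carbon monoxide ligands and an amine pincer with two dimethylphosphino arms. Besides these ligands, Mn5 holds H5, and the pincer nitrogen N1 carries H1. As drawn, C7-H5 forms, and Mn5-H5 breaks. The final drawing places a positive charge on Mn5 and a negative charge on O3, while C7 now carries O3, the former H5 and its two ring neighbours.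

The drawing leaves several matters open. Do the partners stand apart at the start, or together? The two molecules form one complex at the start. Does H5 part from the metal entirely once it reaches C7? Though it is not drawn, at the end H5 is still held by Mn5 as well. What becomes of H1 on N1? H1 stays on N1, and at the end it holds O3 in an ion pair, and its own move was not followed. Which spin state applies to the complex? The complex was computed as a singlet at all three points.

Geometry comes next. No bond lengths are given for the start and the end, as too few were checked. How far has the moving hydrogen travelled at the top of the barrier? At the top of the barrier Mn5-H5 is 1.72 Å. At the top of the barrier C7-H5 is 1.68 Å. What has happened meanwhile to the oxygen and its partner on the pincer? O3-C7 is 1.25 Å at the top of the barrier, and at the top of the barrier O3···H1 measures 1.77 Å. N1-H1 is 1.03 Å at the top of the barrier. How does the pincer sit on the metal at that point? At the top of the barrier Mn5-N1 comes to 2.14 Å. Mn5-P6 is 2.26 Å at the top of the barrier, and Mn5-P8 is 2.25 Å at the top of the barrier.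

One caveat comes before the energies. Zero-point energy is not part of the electronic energies, while a hydrogen moves in this step. OrbMol v2 was fitted to ωB97M-V/def2-TZVPD; a small network taught at this level on like steps corrected the electronic energies. The opening question can now be answered. Numbers mean gas-phase electronic energy, counted from the first minimum. The hydrogen shift passes over a 7.7 kcal/mol barrier. The start is one located arrangement of the partners, in one conformer, which need not be the lowest. The second minimum sits 2.4 kcal/mol above the first.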